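`c1ccc2nc(N3CC([O:8][c:1]4ncc[n:7][c:3]4-[c:9]4[cH:4]ccc5ncc[cH:2][c:6]54)C3)ccc2c1`

A pyrazine ring bearing an azetidinyl ether and a quinoline ring attached through its carbon C9 are the neighbours at the centre of this case. The molecule is `c1ccc2nc(N3CC([O:8][c:1]4ncc[n:7][c:3]4-[c:9]4[cH:4]ccc5ncc[cH:2][c:6]54)C3)ccc2c1`, and the moving part is the bond C3-C9, which joins those two rings. The nitrogen of the azetidine carries a second quinoline, at the far end of the ether chain. Next to the axis, C6 belongs to a fused ring, C4 bears a hydrogen, C1 bears an ether oxygen and N7 is bare. No bond forms or breaks: this is the passage of two joined aromatic rings through a common plane. The motion carries the quinoline ring around C3-C9 while the pyrazine ring and its ether serve as the frame of reference. The neural network potential OrbMol v2 produced structures and energies.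

The forecaster took the passage named here to be the kinder of the two flat arrangements, reasoning that the peri hydrogen H2 pointed at N7, which offered a lone pair rather than a hydrogen, and that this contact was tight but partly attractive. It judged the meeting of O8 with the small H4 to be compressed yet mildly favourable, whereas the opposite flat form would have driven the oxygen into the peri hydrogen and cost far more. It supposed that the ether chain stayed turned away from the moving bond, syn to its neighbouring ring nitrogen, adding little strain beyond the oxygen itself. It reasoned that conjugation partly repaid the crowding in the flat form and that the angles at C3 and C9 could splay open. It took the peri contact and the ortho oxygen to hold the start clearly twisted. It therefore looked for a modest barrier, above that of a simple phenyl pyridine and well under that of a doubly ortho-blocked biaryl.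

At the transition state C1 faces C4 and N7 faces C6. The angle between the two ring planes goes from about 55° in the first minimum to 1° in the transition structure and to about 55° in the second minimum. At the saddle point the torsion C1-C3-C9-C6 comes to -179°. Two contacts define the edges of the ring pair at that point. On the edge where C1 faces C4, the closest contact at the saddle point is O8···H4 at 1.97 Å, and on the edge where N7 faces C6, the closest contact at the saddle point is N7···H2 at 2.09 Å. The azetidine and the remote quinoline lie away from both edges, beyond the ether oxygen. The geometry at the axis comes next. C3-C9 comes to 1.50 Å at the transition state, against 1.49 Å in the first minimum and 1.49 Å in the second minimum. The angle C3-C9-C4 reads 119° at the transition state, against 119° in the first minimum and 120° in the second minimum. The potential was built to copy ωB97M-V in def2-TZVPD. The energies that follow belong to this same path. Gas-phase electronic energy is meant, counted from the starting form. The path passes over a 6.9 kcal/mol barrier. The barrier belongs to one initial conformer. The end minus the start is 0.3 kcal/mol, too little to call one the lower. The guess of 6.5 kcal/mol for the barrier came out 0.4 kcal/mol too low. On the twist at the start the forecaster said 56°, which is about 1° too wide. The passage with C1 facing C6 was not computed.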